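`O=[c:9]1[o:4][n:3][c:5](-[c:2]2ccc(C3OCCO3)nc2)[o:8]1`

You have four bonds to watch, C2-N3, C2-C5, N3-O4 and C9-O8, in this step: `O=[c:9]1[o:4][n:3][c:5](-[c:2]2ccc(C3OCCO3)nc2)[o:8]1>>O=[C:9]=[O:4].c1c[c:2]([N:3]=[C:5]=[O:8])cnc1C1OCCO1`. As drawn, from left to right, this step is a loss of carbon dioxide from a dioxazolone to an isocyanate (the Lossen type).

What stands on the left? One molecule, built on a five-membered ring of one nitrogen, two oxygens and two carbons. Read round that ring and you meet C9, O4, N3, C5 and O8. C9 stands between the ring oxygens O4 and O8, and it carries a carbonyl oxygen outside the ring. N3 has no group of its own: its two partners are O4 and C5. And what sits at C5? A pyridine ring, joined through its carbon C2. One ring carbon separates C2 from the pyridine nitrogen. On the other side of that nitrogen, the neighbouring ring carbon carries a cyclic acetal, a five-membered ring with two oxygens.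

What stands on the right? Two separate molecules. Take carbon dioxide: N3-O4 breaks and C9-O8 breaks, and C9 goes off with O4 and its carbonyl oxygen. In that molecule O4-C9 rises to a double bond. Now take the isocyanate: C2-C5 breaks and C2-N3 forms, as C2 passes from C5 to N3. The pyridine ring now carries the chain N3, C5, O8 at C2, and C5-O8 rises to a double bond. C5 has N3 and O8 as its two partners.

The comparison is of electronic energies in the gas phase; only the level of the energy changes: the geometries are those of B3LYP-D3(BJ)/def2-SVP; a reaction energy is the difference between the separate, relaxed molecules of the two sides. This step's reaction energy is -41.9 kcal/mol at B3LYP-D3(BJ)/def2-SVP and -46.1 kcal/mol at B3LYP-D3(BJ)/def2-TZVP; that is a shift of -4.2 kcal/mol. Over 256 counted steps of this class, the median shift is -3.9 kcal/mol, with eight of ten between -4.5 kcal/mol and -3.5 kcal/mol; this step, one of those counted, lies inside that span. For a further step in this class, take 3.9 kcal/mol off its reaction energy at B3LYP-D3(BJ)/def2-SVP to estimate the one at B3LYP-D3(BJ)/def2-TZVP, give or take 0.6 kcal/mol, as far as that span reaches from the median; the margin is on the shift between the two levels alone, not on how accurate either level is. Worked on this step, -41.9 kcal/mol less 3.9 kcal/mol makes -45.8 kcal/mol, where B3LYP-D3(BJ)/def2-TZVP gives -46.1 kcal/mol; the difference, 0.3 kcal/mol, is inside the margin.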